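Which bonds have to be made and broken in `CC(=O)O[C@@H]1C[C@@H:9]2[CH:3]=[CH:5][C@H:2]1[N:7]=[N:8]2>>CC(=O)O[C@@H]1C[CH:9]=[CH:3][CH:5]=[CH:2]1.[N:8]#[N:7]`?

As drawn, from left to right, this step is a retro-Diels-Alder loss of dinitrogen from the bridged adduct of an azine and an alkene or allene.

Two bonds have to break, C9-N8 and N7-C2, and with them both links between the nitrogen pair and the carbon ring are gone. No two atoms that are unbonded in the reactant become bonded in the products. What is new on the product side is the order of bonds already present: C9-C3 rises to a double bond, C2-C5 rises to a double bond, and N8-N7 rises to a triple bond. C3-C5, the one carbon-carbon double bond of the reactant ring, drops to a single bond.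

The reactant is one bicyclic molecule, an acetate ester whose ring of six carbons is spanned by a bridge of two doubly bonded nitrogen atoms. C9 and C2 are the bridgeheads, each with one hydrogen, and each is a stereocentre as drawn. The product side has two molecules. One is an acetate ester of a ring of six carbons with two double bonds. The other is dinitrogen, made of N7 and N8. The ester group stands on the unlabelled ring carbon bonded to C2, and a methylene group stands next to C9. On the product side, C9 and C2 are doubly bonded carbons, each with one hydrogen, and neither is a stereocentre.

Each reaction energy is the difference between the separate, relaxed molecules of the two sides: what the product side has, less what the reactant side has; throughout this class one molecule becomes two; the level is B3LYP-D3(BJ)/def2-SVP in the gas phase, for geometries and harmonic frequencies too; each species counts as an ideal gas at 1 atm, 298.15 K. This step's reaction energy: -35.7 kcal/mol in electronic energy, -51.1 kcal/mol in free energy; the correction is -15.4 kcal/mol. By itself the entropy term is -13.1 kcal/mol: each of the two products has translation and rotation of its own, where the one reactant had a single share; the rest of the correction, -2.3 kcal/mol, is zero-point energy and thermal enthalpy. Whatever the class, over 8,144 computed steps in which one molecule becomes two, the largest with 24 non-hydrogen atoms, the correction has a median of -15.1 kcal/mol, and four in five lie between -17.1 kcal/mol and -13.3 kcal/mol; a step of an unknown class can go by this: take 15.1 kcal/mol off its electronic reaction energy, give or take 2.0 kcal/mol. The margin is too narrow for some kinds of splitting, though, which take off about 18 kcal/mol. Set apart as this class, 538 counted steps show a median correction of -15.3 kcal/mol, with -15.8 kcal/mol to -14.9 kcal/mol for four in five; this step's own correction lies inside that range. On a further step of the class the estimate of the reaction energy in free energy is its electronic reaction energy less 15.3 kcal/mol, give or take 0.5 kcal/mol, that range's farthest reach from its median; neither margin says how accurate a reaction energy is at this level: each measures the spread of the correction. For this step the count of molecules alone leads to -50.8 kcal/mol, the calculation to -51.1 kcal/mol: a gap of 0.3 kcal/mol, inside the count's margin of 2.0 kcal/mol. The class's rule yields -35.7 kcal/mol less 15.3 kcal/mol, that is -51.0 kcal/mol, and leaves 0.1 kcal/mol to the computed -51.1 kcal/mol: inside the class's margin of 0.5 kcal/mol; the nearer estimate is the class's.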